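`Br[C:5]([CH:1]=[CH2:9])=[CH2:3].FC[CH:8]=[O:7]`

What does it do to this ring closure if the bromine on C5 is exchanged for a phenylthio group?

Let us start from the drawing. The bromo member is `Br[C:5]([CH:1]=[CH2:9])=[CH2:3].FC[CH:8]=[O:7]>>FC[C@@H:8]1[CH2:9][CH:1]=[C:5](Br)[CH2:3][O:7]1`, and the phenylthio member starts from the diene `[CH2:9]=[CH:1][C:5](=[CH2:3])Sc1ccccc1` and the same aldehyde, `[O:7]=[CH:8]CF`. Two bonds form, C9-C8 and C3-O7, and a six-membered ring closes. C1-C5 rises to a double bond, while C9-C1, C5-C3 and C8-O7 each drop to a single bond. The varied group stands on C5, which forms no new bond itself. C5 is bonded to C3, the diene end that takes up O7. The fluorine stands on the carbon next to C8 in both members.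

Next comes a blind forecast, made with no energy in hand. The forecaster reasoned that the fluoromethyl group makes the aldehyde electron-poor. It reasoned that the barrier would then hang on how nucleophilic the diene is and how well it can bear positive charge. The forecaster pictured that charge spreading over C1, C5 and C3 with C9 attacking C8. The forecaster held that a lone-pair donor directly on C5 should stabilize it, which is probably mistaken, since C5 is the middle carbon of that allyl unit and such a charge sits mainly on C1 and C3. The forecaster judged the phenylthio group a substantially better donor than bromine, and it argued that bromine withdraws inductively as well. The phenylthio group should also lift the diene's highest occupied orbital more, which would narrow the gap to the empty orbital of the carbonyl. The forecaster expected the phenylthio member to have the lower barrier and guessed at the size of the gap between the two barriers.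

Throughout, the level is ωB97M-V/def2-TZVP//B3LYP-D3(BJ)/def2-SVP in the gas phase, the energies are given in electronic energy and a barrier is counted from the separated molecules, unless something else is named. The blind forecast that the phenylthio member would have the lower barrier holds: the barrier in electronic energy above the separated molecules at ωB97M-V/def2-TZVP//B3LYP-D3(BJ)/def2-SVP in the gas phase for the bromo member, 25.3 kcal/mol, is higher than that for the phenylthio member, 21.9 kcal/mol. As for the size of the gap, the blind forecast of 2.5 kcal/mol for the gap by which the phenylthio member would lie below the other, both barriers taken in electronic energy above the separated molecules at ωB97M-V/def2-TZVP//B3LYP-D3(BJ)/def2-SVP in the gas phase, came out 0.9 kcal/mol too small, which counts as a hit. In the calculation, the barrier in electronic energy above the separated molecules at ωB97M-V/def2-TZVP//B3LYP-D3(BJ)/def2-SVP in the gas phase of the phenylthio member lies 3.4 kcal/mol below that of the bromo member.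

Now look inside each transition state, where the reacting atoms form a ring of six atoms, exo in both members. Start with C3-O7, the forming bond next to the varied group, and then ask about C9-C8: how far has each come? By bond order is meant the Wiberg bond order in the IAO basis, at B3LYP-D3(BJ)/def2-SVP. Here the two members are about the same in the mean share of their change in bond order that the two forming bonds have made, the share of its change in bond order that C9-C8 has made, the share of its change in bond order that C3-O7 has made and the synchronicity, all at the transition state. The transition state is central in both members.

Then comes the end of the path, the finished ring. There, the reaction energy in electronic energy between the separate, relaxed molecules of the two sides at ωB97M-V/def2-TZVP//B3LYP-D3(BJ)/def2-SVP in the gas phase for the bromo member, -30.8 kcal/mol, and that for the phenylthio member, -30.9 kcal/mol, are about the same.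

The two barriers can also be read at the level of the geometries, where the barrier in electronic energy above the separated molecules at B3LYP-D3(BJ)/def2-SVP in the gas phase for the phenylthio member, 14.8 kcal/mol, is lower than that for the bromo member, 19.2 kcal/mol.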